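In `C[C:7]([CH3:8])=[C:1](c1ccc(Br)cc1)[CH:3]=[O:5]>>C[C:7](=[CH2:8])/[C:1](c1ccc(Br)cc1)=[CH:3]\[OH:5]`, the alkene carbon C7 carries two methyl groups, one of them C8, and its partner C1 carries a para-bromophenyl ring and a formyl group, whose carbon is C3 and whose oxygen is O5. As drawn, from left to right, this step is a [1,5] sigmatropic shift of hydrogen from a methyl group, cis to the carbonyl group, to the oxygen of an enone or enal, giving a dienol. Neither C7 nor C1 bears a hydrogen, while C3 bears the aldehyde hydrogen and O5 bears none in the reactant. The hydrogen that changes places is H8, which starts out on the methyl carbon C8. The H8-C8 bond breaks and the H8-O5 bond forms. Along the chain of atoms between C8 and O5, C8-C7 rises to a double bond, C7-C1 drops to a single bond, C1-C3 rises to a double bond, and C3-O5 drops to a single bond. New in the product are a hydroxyl group on C3, made up of O5 and H8, and a methylene end at C8, which now bears two hydrogens. Geometries from B3LYP-D3(BJ)/def2-SVP; on them electronic energies in the gas phase, barriers from the reactant at its lowest located minimum. This step's barrier is 28.1 kcal/mol at M06-2X/def2-TZVP and 28.6 kcal/mol at ωB97M-V/def2-TZVP: it moves by +0.5 kcal/mol. Computed alike, 225 steps of its class show a median move of +0.5 kcal/mol; eight of ten moves range from +0.2 kcal/mol to +0.8 kcal/mol: this step lies inside that span. Take what M06-2X/def2-TZVP gives for the barrier of a next step computed alike, add the class's median, and the result estimates the ωB97M-V/def2-TZVP barrier within an allowance of 0.3 kcal/mol: no fewer than eight of ten counted steps lay within the allowance. Two distances for this step: 0.5 kcal/mol between its barriers at M06-2X/def2-TZVP and at ωB97M-V/def2-TZVP as they stand, 0.0 kcal/mol once the median is added (28.6 kcal/mol): the latter is within the allowance. This step is itself among the 225 steps counted.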